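The groups around the reacting atoms can be read from the drawing of the step `C[C:5](=O)[O:3]/[C:9](C)=[C:8](/C(F)F)[C:1](C(F)(F)F)=[O:2]>>C[C:5](=O)[O:2]/[C:1](C(F)(F)F)=[C:8](/C(F)F)[C:9](C)=[O:3]`. On the left, the acetyl carbon C5 sits on O3, and O3 sits on C9, which also carries a methyl group. C9 is double-bonded to C8, which bears a difluoromethyl group. C8 is also joined to the ketone carbon C1, which carries a trifluoromethyl group and the carbonyl oxygen O2. On the right, the acetyl group sits on O2, and the ketone is at C9, beside its methyl group.

As drawn, from left to right, this step is a 1,5-shift of an acyl group between the two oxygens of an enol ester of a 1,3-dicarbonyl compound.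

The O2-C5 bond forms and the O3-C5 bond breaks. C1-C8 and C9-O3 each rise to a double bond, while O2-C1 and C8-C9 each drop to a single bond. How high is the saddle point between these two minima, and how far does that figure differ from level to level? This discussion concerns this one saddle point and the levels named for it.

The saddle point and the minima on both sides were optimised at B3LYP-D3(BJ)/def2-SVP, and each other level named is a single point on those geometries. For what comes, barriers are counted from the reactant at its lowest located minimum; unless something else is named they are given in electronic energy, in the gas phase, at B3LYP-D3(BJ)/def2-SVP. The calculation finds a 12.1 kcal/mol barrier in electronic energy above the reactant at its lowest located minimum at B3LYP-D3(BJ)/def2-SVP in the gas phase. One single point on these structures yields a 15.9 kcal/mol barrier in electronic energy above the reactant at its lowest located minimum at M06-2X/6-311+G(d,p)//B3LYP-D3(BJ)/def2-SVP in the gas phase. The next level, which differs from that one in its basis set, yields a 15.9 kcal/mol barrier in electronic energy above the reactant at its lowest located minimum at M06-2X/def2-TZVP//B3LYP-D3(BJ)/def2-SVP in the gas phase. One more single point, with a different functional on that basis set, brings an 11.5 kcal/mol barrier in electronic energy above the reactant at its lowest located minimum at PBE0-D3(BJ)/def2-TZVP//B3LYP-D3(BJ)/def2-SVP in the gas phase.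

What of the two ends of the step? The geometry's own level brings a reaction energy in electronic energy between the separate, relaxed molecules of the two sides at B3LYP-D3(BJ)/def2-SVP in the gas phase that comes to 1.7 kcal/mol. The single points return a reaction energy in electronic energy between the separate, relaxed molecules of the two sides at M06-2X/6-311+G(d,p)//B3LYP-D3(BJ)/def2-SVP in the gas phase that comes to 1.3 kcal/mol, and then a reaction energy in electronic energy between the separate, relaxed molecules of the two sides at M06-2X/def2-TZVP//B3LYP-D3(BJ)/def2-SVP in the gas phase that comes to 0.9 kcal/mol. The remaining level returns a reaction energy in electronic energy between the separate, relaxed molecules of the two sides at PBE0-D3(BJ)/def2-TZVP//B3LYP-D3(BJ)/def2-SVP in the gas phase that comes to 1.5 kcal/mol.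

How far does each barrier stand from the figure at the level of the geometry? Going from B3LYP-D3(BJ)/def2-SVP to M06-2X/6-311+G(d,p)//B3LYP-D3(BJ)/def2-SVP, in electronic energy in the gas phase, raises the barrier, counted from the reactant at its lowest located minimum, by 3.8 kcal/mol. With the next basis set, going from B3LYP-D3(BJ)/def2-SVP to M06-2X/def2-TZVP//B3LYP-D3(BJ)/def2-SVP, in electronic energy in the gas phase, raises the barrier, counted from the reactant at its lowest located minimum, by 3.8 kcal/mol. Last, going from B3LYP-D3(BJ)/def2-SVP to PBE0-D3(BJ)/def2-TZVP//B3LYP-D3(BJ)/def2-SVP, in electronic energy in the gas phase, moves the barrier, counted from the reactant at its lowest located minimum, by 0.6 kcal/mol, which counts as about the same.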